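`n1(c2ccc(C(C)C)cc2[c:7](c(C(C)C)c1=O)[O-:2])CC(C)C.C[CH2:5][Br:6]`

The bonds at issue are O2-C5 and C5-Br6, and the reaction that holds them is `n1(c2ccc(C(C)C)cc2[c:7](c(C(C)C)c1=O)[O-:2])CC(C)C.C[CH2:5][Br:6]>>n1(c(c([c:7](c2c1ccc(C(C)C)c2)[O:2][CH2:5]C)C(C)C)=O)CC(C)C.[Br-:6]`. O2-C5 forms and C5-Br6 breaks. In the reactants O2 of the substrate bears the negative charge and C5 of the bromoethane bears the bromine; in the products O2 is bonded to C7 and C5, and bromide stands alone as an ion. The step is an SN2 attack on an alkyl halide by an aryloxide.

What has to be known before anyone quotes a barrier for this saddle point? Which kind of energy is meant? From which zero is it counted? How high does it come out in each case?

Any number needs one convention fixed first: barriers count from the separated molecules, in gas-phase electronic energy, unless said otherwise. The origin of both energies and geometries is OrbMol v2, a neural network potential. How high, then, is the saddle point on that footing? It stands at a barrier of 7.3 kcal/mol in electronic energy above the separate molecules. The path began from a single initial conformer.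

Can a sceptic stop at bare electronic energy? Free energy has to be known too, and there the handling of soft vibrations has to be stated. The treatment of low modes after Grimme gives each vibration an entropy between that of a harmonic oscillator and that of a free rotor, closer to the rotor the softer the vibration, while zero-point energy and enthalpy stay harmonic. What does this change of kind do to the number? The barrier measured from the separated molecules climbs by 12.7 kcal/mol as free energy (Grimme's treatment of low modes, 1 atm and 298 K) takes the place of electronic energy. The saddle point then stands at a barrier of 20.0 kcal/mol in free energy above the separate molecules.

One question remains: what is the zero? Two partners offer two of them, the molecules apart and the pair bound together in a minimum of its own. How far apart do these two lie? From the complex of the two partners the electronic barrier is 11.0 kcal/mol higher than from the isolated molecules. The saddle point carries a barrier of 18.3 kcal/mol in electronic energy above the two partners' complex. And in free energy, from that same zero? There the saddle point carries a barrier of 19.0 kcal/mol in free energy above the partners' complex. The potential imitates ωB97M-V/def2-TZVPD.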